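In `C/[CH:2]=[CH:7]/[CH:5]=[CH:9]\[C:3](C1OCCO1)=[C:1]=O>>C[C@@H:2]1[CH:7]=[CH:5][CH:9]=[C:3](C2OCCO2)[C:1]1=O` the one bond to be made is C1-C2, and no bond is drawn as breaking outright. The reactant is an open chain that ends in a ketene: C1 carries the oxygen by a double bond and is doubly bonded to C3 on its other side. From C3 the chain runs through C9, C5 and C7 to C2, with double bonds at C9-C5 and C7-C2. C2 stands at the other end of the chain and bears a methyl group and a hydrogen. C3 bears a dioxolane ring, joined through the carbon that lies between the ring's two oxygens. C9, C5 and C7 each bear one hydrogen. C1-C2 forms and closes a six-membered ring of C1, C2, C7, C5, C9 and C3. C7-C2 drops to a single bond, C5-C7 rises to a double bond, C9-C5 drops to a single bond, C3-C9 rises to a double bond, and C1-C3 drops to a single bond. In the product C1 is a ketone carbon of the ring, and C2 is a stereocentre bearing the methyl group and a hydrogen.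

This reaction's class has a card (the numbers of one class's reactions, counted together), which rests on 33 reactions of our own computing; each is, as drawn, a six-electron ring closure of a dienylketene to a cyclohexa-2,4-dienone; these reactions all start from a dienylketene with an (E) methyl group on the diene's end carbon and a group on the ketene's outer carbon. The level is ωB97M-V/def2-TZVP//B3LYP-D3(BJ)/def2-SVP in the gas phase, the energies are electronic, and a barrier counts from the minimum at the reactant end of the path. The card's barriers have a median of 8.9 kcal/mol; eight of ten lie between 4.7 kcal/mol and 10.9 kcal/mol. The card's test on itself: each member is left out in turn and given the median of the others; the mean absolute error is 1.6 kcal/mol, and 67% of the estimates lie within two kcal/mol. This reaction's own estimate, made without it, is 8.9 kcal/mol. The barrier that the calculation finds for this reaction is 10.8 kcal/mol. Held against the range that eight in ten of the card's barriers fill, this barrier lies at its upper edge, within 0.1 kcal/mol of that end. At 1.9 kcal/mol too low, the estimate's miss is about as large as the card's mean error of 1.6 kcal/mol. At the saddle point, C1-C2 measures 2.16 Å to 2.32 Å in eight of ten of the card's reactions, 2.23 Å by the card's estimate and 2.19 Å in the calculation.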